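Let us start with what stands on the board. The reactant `[H]/N=[C:7]1/[C:3](N)=[CH:5]N[C:9]1=C` is a five-membered ring. C7 carries the exocyclic imine nitrogen with its hydrogen, C3 carries an amino group, C5 carries a hydrogen and is bonded to the ring nitrogen, and C9 sits between that nitrogen and C7 and bears an exocyclic methylene group. The product `C=[C:9]1N[CH:5]1[C:3](N)=[C:7]=N` keeps the methylene group on C9 and the amino group on C3, but the ring now holds only C9, the nitrogen and C5.

We read the changes off the two drawings. C9-C5 forms. C7-C9 breaks, so C7 leaves the ring and remains attached through C3 alone. C3-C5 drops to a single bond, and C7-C3 rises to a double bond. At the saddle point the reacting atoms C9, C5, C3 and C7 form a ring of four atoms.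

Here we need a convention for the energies: barriers are counted from the minimum at the reactant end of the path; unless something else is named they are given in electronic energy, in the gas phase, at B3LYP-D3(BJ)/def2-SVP. The saddle point and the minima on both sides were optimised there, and the two remaining levels are single points on those structures.

Now the open questions. How high is the climb out of the five-membered ring? And how much does that number move when we change the level?

We take the shifts in turn. For this saddle point the calculation gives that in electronic energy in the gas phase, the change from B3LYP-D3(BJ)/def2-SVP to M06-2X/def2-TZVP//B3LYP-D3(BJ)/def2-SVP lowers the barrier, counted from the minimum at the reactant end of the path, by 2.3 kcal/mol. Going on to the next level, the calculation gives that in electronic energy in the gas phase, the change from B3LYP-D3(BJ)/def2-SVP to ωB97M-V/def2-TZVP//B3LYP-D3(BJ)/def2-SVP moves the barrier, counted from the minimum at the reactant end of the path, by 0.5 kcal/mol, which counts as about the same.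

Next we write the barriers themselves in the same order of levels, and the calculation gives that the barrier in electronic energy above the minimum at the reactant end of the path in the gas phase, always with the saddle point and the minima on both sides as optimised at B3LYP-D3(BJ)/def2-SVP, comes to 93.2 kcal/mol at B3LYP-D3(BJ)/def2-SVP, 90.9 kcal/mol at M06-2X/def2-TZVP and 92.7 kcal/mol at ωB97M-V/def2-TZVP.

What about the two ends of the path? At the geometry's own level the calculation gives a reaction energy in electronic energy between the minima at the two ends of the path at B3LYP-D3(BJ)/def2-SVP in the gas phase that comes to 59.5 kcal/mol. The second level yields a reaction energy in electronic energy between the minima at the two ends of the path at M06-2X/def2-TZVP//B3LYP-D3(BJ)/def2-SVP in the gas phase that comes to 52.4 kcal/mol. The third level yields a reaction energy in electronic energy between the minima at the two ends of the path at ωB97M-V/def2-TZVP//B3LYP-D3(BJ)/def2-SVP in the gas phase that comes to 54.5 kcal/mol.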